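In `CO[C:6]1=[C:1](C(F)(F)F)[CH2:7][O:8][C:5](=O)[CH2:2]1`, C6 carries a methoxy group and C1 carries a trifluoromethyl group, and these two neighbouring carbons share the one carbon-carbon double bond of the ring. Bonded to them are two methylene carbons: C2 on C6 and C7 on C1. C2 is attached to the carbonyl carbon C5, and C7 is attached to the ring oxygen O8. C5 bears a carbonyl oxygen besides O8, so C5 and O8 belong to an ester group that is closed into the ring. The molecule is a six-membered cyclic ester. Going round it from C6, the ring reads C1, C7, O8, C5, C2 and back to C6.

The step as drawn is `CO[C:6]1=[C:1](C(F)(F)F)[CH2:7][O:8][C:5](=O)[CH2:2]1>>CO[C:6]([C:1](C(F)(F)F)=[CH2:7])=[CH2:2].O=[C:5]=[O:8]`. Its right side holds two molecules, the diene `[CH2:2]=[C:6](OC)[C:1](=[CH2:7])C(F)(F)F` and carbon dioxide `O=[C:5]=[O:8]`, so the ring is gone. C2-C5 breaks and C7-O8 breaks: these two bonds cut the ring, and they free the unit of C5 with its two oxygens. Within that unit, O8-C5 rises to a double bond, and the carbonyl oxygen stays on C5. The remaining four ring carbons stay linked in the chain C2, C6, C1, C7. C2-C6 rises to a double bond, C1-C7 rises to a double bond, and C6-C1 drops to a single bond. Every bond of the ring changes in this step. The methoxy group stays on C6 and the trifluoromethyl group stays on C1, so these groups stand on the inner carbons of the diene, while C2 and C7 become its methylene ends.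

Each number in a solvent rests on single points at the gas-phase geometries, in electronic energy at B3LYP-D3(BJ)/def2-SVP, and is set against the gas phase; the barrier is counted from the minimum at the reactant end of the path; up to 0.5 kcal/mol counts as about the same. For this loss of carbon dioxide from the ring, the calculation finds a barrier of 30.4 kcal/mol in the gas phase. The conductor-like model lowers the barrier by 2.8 kcal/mol in acetonitrile and lowers it by 1.5 kcal/mol in toluene. SMD lowers the barrier by 1.7 kcal/mol in acetonitrile and lowers it by 0.5 kcal/mol in toluene: the second counts as about the same as in the gas phase. The two continuum models part most for acetonitrile: SMD gives a barrier 1.1 kcal/mol higher than the conductor-like model. By charge is meant the IAO charge. The labelled atoms are the ring atoms C1, C2, C5, C6, C7 and O8 as drawn, and the bonds that change at them are C2-C5 and C7-O8, which break, C2-C6, C1-C7 and O8-C5, which rise to double bonds, and C6-C1, which drops to a single bond. At the transition state the labelled atoms bear 0.26 e more charge, signs aside, than at the reactant end of the path. Of every 100 steps computed alike whose labelled atoms bear over 0.10 e more charge, signs aside, at the transition state, acetonitrile in the conductor-like model lowers the barrier in 64, leaves it about the same in 21 and raises it in 15: this step is one of the 64 with the lower barrier; in SMD acetonitrile lowers this step's barrier.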